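Student: How far apart do two kinds of calculation put the barrier when methane adds across a carbonyl group, and how much should I allow for on a next step of this sort?

Tutor: Begin with the groups that the drawing shows around the reacting atoms: `CN(C=O)[C:7](C)=[O:1].[CH4:2]>>CN(C=O)[C:7](C)([OH:1])[CH3:2]`. The steps of its class are taken from two public data sets and computed anew: those in which the same pattern of bonds between the same elements forms, breaks and changes in order.

Take the carbonyl partner, `C[C:7](=[O:1])N(C)C=O`, and look at its nitrogen atom, which bears three groups: a methyl group, a formyl group and an acetyl group. The reaction happens at the acetyl group. Its carbonyl carbon is C7 and its oxygen is O1. C7 has three neighbours as drawn: O1 through a double bond, a methyl group, and that nitrogen atom. O1 is bonded to C7 alone. The formyl group has a carbonyl group of its own, and the drawing shows that group unchanged on both sides of the arrow. The methyl group on nitrogen is likewise unchanged.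

The other partner is methane, `[CH4:2]`. Its carbon is C2, which bears four hydrogen atoms and nothing else, and one of those hydrogen atoms is called H2 here.

Now read across the arrow. C2-H2 breaks. C7-C2 forms, and O1-H2 forms, in the same step, and C7-O1 drops to a single bond. At the saddle point, C7, O1, H2 and C2 form a ring of four atoms.

In the product, `CN(C=O)[C:7](C)([CH3:2])[OH:1]`, C7 bears a hydroxyl group, two methyl groups and the nitrogen atom, and the formyl group remains on that nitrogen.

Barriers from the separated molecules, in electronic energy, in the gas phase, on geometries optimised at B3LYP-D3(BJ)/def2-SVP. This step's barrier is 84.0 kcal/mol at B3LYP/def2-SVP and 79.5 kcal/mol at B3LYP-D3(BJ)/def2-SVP: it moves by -4.5 kcal/mol. In its class, 89 steps computed alike, the same change comes to -4.8 kcal/mol in the median and to between -6.6 kcal/mol and -3.8 kcal/mol in eight of ten: this step lies inside that span. In eight of ten or more of these steps the class's median, added to the barrier at B3LYP/def2-SVP, gave the barrier at B3LYP-D3(BJ)/def2-SVP to within 1.8 kcal/mol: on a next step of the class computed alike allow for that much. On this step itself 84.0 kcal/mol with the median added gives 79.2 kcal/mol, 0.3 kcal/mol from the 79.5 kcal/mol at B3LYP-D3(BJ)/def2-SVP: within that allowance; taken as it is, the barrier at B3LYP/def2-SVP misses that at B3LYP-D3(BJ)/def2-SVP by 4.5 kcal/mol; this step is itself among the 89 steps counted.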